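The drawing: `[CH2:3]=[CH:9][CH:2]=[O:8].CO[CH:1]=[CH2:4]>>CO[C@H:1]1[O:8][CH:2]=[CH:9][CH2:3][CH2:4]1`. The forecaster pictured the oxygen-ended chain as the four-atom part of a ring closure and the methoxy alkene as the two-atom part. As drawn, from left to right, this step is a hetero-Diels-Alder reaction of a heterodiene with an alkene. Partner A is `[CH2:3]=[CH:9][CH:2]=[O:8]`, which bears C2, C3, O8 and C9, and partner B is `[CH2:4]=[CH:1]OC`, which bears C1 and C4.

Now read the atoms off the drawing. Two bonds form, C3-C4 and O8-C1. C9-C2 rises to a double bond, while C3-C9, C2-O8 and C4-C1 each drop to a single bond. The product ring holds one oxygen, O8, and five carbons. C3 and C4 begin as terminal methylene ends and finish as neighbouring ring methylenes. C1 carries the methoxy group from the start and ends up bonded to two oxygens, the methoxy oxygen and O8. C2 keeps O8 and ends up in the new double bond to C9.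

The forecaster reasoned that the methoxy group would push electron density onto C4, making that carbon the nucleophilic end. It reasoned that the carbonyl oxygen would pull density away from C3, making that carbon the electrophilic end. The forecaster concluded that C3-C4 would lead and would already be a fairly well-developed partial bond at the transition state. The forecaster argued that its oxygen would stabilise C1 as a cation-like centre, and it reasoned that O8-C1 would trail and remain long. The forecaster reasoned that a polarity-matched pair and a strongly exothermic closure should put the transition state on the early side. The forecaster guessed a figure for the barrier as well, counted from the complex of the two partners.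

The calculation takes up these questions one at a time, starting with the geometry. The optimised saddle point has a single imaginary frequency of 466i cm-1, and of the stretching of the two forming bonds in the imaginary mode, C3-C4 makes up 91%. Between the two methylene ends, the calculation has a C3-C4 distance of 1.53 Å at the product end of the path and a C3-C4 distance of 1.95 Å at the transition state. The forecast of 2.05 Å for C3-C4 came out 0.10 Å too long, which counts as a hit. The ring oxygen and the methoxy-bearing carbon come with an O8-C1 distance of 1.43 Å at the product end of the path and an O8-C1 distance of 2.51 Å at the transition state. The forecast of 2.70 Å for O8-C1 came out 0.19 Å too long.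

Distances alone give only part of the story at the saddle point, so the next question is how far the bonding has changed. The bond orders are of Wiberg's kind, in the IAO basis and the charges are IAO charges, at B3LYP-D3(BJ)/def2-SVP. The saddle point carries a C3-C4 bond order of 0.53 at the transition state beside an O8-C1 bond order of 0.15. C3-C4 has made 52% of its change in bond order, and O8-C1 has made 16% of its change in bond order. On average the two forming bonds stand at 34% of their change in bond order. The blind forecast that the transition state would be early holds: the transition state is early.

The bonds of the two starting skeletons have shifted too, with a C3-C9 bond order of 1.37 at the transition state and a C9-C2 bond order of 1.35. The alkene link of partner B stands at a C4-C1 bond order of 1.40, and the carbonyl link of partner A at a C2-O8 bond order of 1.55. Between the molecules, partner A has taken up 0.29 e of charge at the transition state. Among the frontier orbitals, the gap from the HOMO of partner A to the LUMO of partner B at B3LYP-D3(BJ)/def2-SVP, 7.9 eV, is larger than the gap from the HOMO of partner B to the LUMO of partner A at B3LYP-D3(BJ)/def2-SVP, 4.1 eV.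

That leaves the energy, the number a bench chemist asks for when planning a reaction. Energies are given in electronic energy at ωB97M-V/def2-TZVP//B3LYP-D3(BJ)/def2-SVP in the gas phase and a barrier is counted from the complex of the two partners, unless something else is named. The ring closure as a whole comes out at a reaction energy of -33.2 kcal/mol at ωB97M-V/def2-TZVP//B3LYP-D3(BJ)/def2-SVP in the gas phase, in electronic energy, between the minima at the two ends of the path. The climb to the saddle point is an 18.2 kcal/mol barrier at ωB97M-V/def2-TZVP//B3LYP-D3(BJ)/def2-SVP in the gas phase, in electronic energy, above the complex of the two partners. The blind forecast of 23.0 kcal/mol for the barrier in electronic energy above the complex of the two partners at ωB97M-V/def2-TZVP//B3LYP-D3(BJ)/def2-SVP in the gas phase came out 4.8 kcal/mol too high.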